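Let us put `O[c:2]1o[cH:8][c:3](O)[c:9]1O` on the board and read it slowly. It is a five-membered ring with one oxygen in it. C2 and C8 are the two carbons bonded to that ring oxygen. C2 carries a hydroxyl group, C8 carries only a hydrogen. C9 is bonded to C2, C3 is bonded to C8, and C9 and C3 are bonded to each other; each of these two also carries a hydroxyl group. That makes three hydroxyl groups around the ring, with one unsubstituted position at C8.

Now the product, `O[C@:2]12O[C@H:8]1[C:3](O)=[C:9]2O`. We see that C2-C8 forms, right across the ring oxygen. C2, C8 and that oxygen now make a three-membered ring, and C2, C9, C3 and C8 make a four-membered ring that shares the new bond with it. In the drawing the one remaining carbon-carbon double bond sits between the two hydroxyl-bearing carbons C9 and C3. At the saddle point the reacting atoms C2 and C8 form a ring of three atoms with the bridging oxygen.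

What do we want to know? How high is the climb to that saddle point, where does the bicyclic product lie relative to the starting ring, and how much do these numbers move when the level changes while the structures stay put?

We write down our convention: energies are given in electronic energy at B3LYP-D3(BJ)/def2-SVP in the gas phase, unless something else is named, and a barrier is counted from the minimum at the reactant end of the path.

For the climb at the geometry's own level the calculation gives an 80.1 kcal/mol barrier in electronic energy above the minimum at the reactant end of the path at B3LYP-D3(BJ)/def2-SVP in the gas phase. For the product side it gives a 59.2 kcal/mol reaction energy in electronic energy between the minima at the two ends of the path at B3LYP-D3(BJ)/def2-SVP in the gas phase.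

We then take the other levels one after another. With the next one the calculation gives a 79.4 kcal/mol barrier in electronic energy above the minimum at the reactant end of the path at M06-2X/def2-TZVP//B3LYP-D3(BJ)/def2-SVP in the gas phase. The product side comes out as a 54.8 kcal/mol reaction energy in electronic energy between the minima at the two ends of the path at M06-2X/def2-TZVP//B3LYP-D3(BJ)/def2-SVP in the gas phase. As for the shift, set against B3LYP-D3(BJ)/def2-SVP, M06-2X/def2-TZVP//B3LYP-D3(BJ)/def2-SVP moves the barrier, counted from the minimum at the reactant end of the path, by 0.8 kcal/mol, which counts as about the same, both in electronic energy in the gas phase.

The third one remains. Here the calculation gives a 77.6 kcal/mol barrier in electronic energy above the minimum at the reactant end of the path at ωB97M-V/def2-TZVP//B3LYP-D3(BJ)/def2-SVP in the gas phase, and for the product side a 53.4 kcal/mol reaction energy in electronic energy between the minima at the two ends of the path at ωB97M-V/def2-TZVP//B3LYP-D3(BJ)/def2-SVP in the gas phase. As for the shift here, set against B3LYP-D3(BJ)/def2-SVP, ωB97M-V/def2-TZVP//B3LYP-D3(BJ)/def2-SVP lowers the barrier, counted from the minimum at the reactant end of the path, by 2.5 kcal/mol, both in electronic energy in the gas phase.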